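Start with what is drawn. The ylide `CC/[CH:5]=[N+:2](\C)[CH2-:1]` has a three-atom reacting unit. C1 is a bare methylene end with the formal negative charge, N2 in the middle holds a methyl group and the formal positive charge, and C5 holds an ethyl group and one hydrogen. The alkyne `CS[C:8]#[C:9]C` has a methylthio group on C8 and a methyl group on C9. So each end of the ylide differs from the other, and each end of the triple bond differs from the other. Two ways of joining them exist.

Here is the fork. The methylthio-bearing carbon at unsubstituted carbon path is `CC/[CH:5]=[N+:2](\C)[CH2-:1].CS[C:8]#[C:9]C>>CC[C@@H:5]1[N:2](C)[CH2:1][C:8](SC)=[C:9]1C`: C5-C9 and C1-C8 form, giving `CC[C@H]1C(C)=C(SC)CN1C`. The methylthio-bearing carbon at substituted carbon path is `CC/[CH:5]=[N+:2](\C)[CH2-:1].CS[C:8]#[C:9]C>>CC[C@@H:5]1[N:2](C)[CH2:1][C:9](C)=[C:8]1SC`: C5-C8 and C1-C9 form, giving `CC[C@H:5]1[C:8](SC)=[C:9](C)[CH2:1][N:2]1C`. The two products are regioisomers. Each holds a five-membered ring with N2, C1, C5, C8 and C9 in it. In both, the C5-N2 double bond drops to a single bond, and the C8-C9 triple bond ends as a double bond inside the ring. The only thing that separates the paths is which alkyne carbon goes to which ylide end.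

What would one guess from the structures alone? The forecaster reasoned that the ethyl group on C5 would push orbital amplitude toward C1 and make C1 the more nucleophilic end. The forecaster reasoned that the sulfur lone pair would conjugate into the triple bond and make C8 the more electrophilic alkyne carbon. The forecaster thought that pairing C1 with C8 and C5 with C9 would give the better orbital overlap. The forecaster argued that the methylthio group would sit more easily over the bare methylene end than beside the ethyl group on C5. The forecaster expected that the path with C8 bonding to C1 would have the lower barrier.

Unless the sentence names something else, read every energy as electronic energy at ωB97M-V/def2-TZVP on geometries from B3LYP-D3(BJ)/def2-SVP in the gas phase and every barrier as measured from the separated molecules. On the regiochemistry, the blind forecast that the methylthio-bearing carbon at unsubstituted carbon path would have the lower barrier does not hold: the barrier in electronic energy above the separated molecules at ωB97M-V/def2-TZVP//B3LYP-D3(BJ)/def2-SVP in the gas phase on the methylthio-bearing carbon at substituted carbon path, -3.8 kcal/mol, and that on the methylthio-bearing carbon at unsubstituted carbon path, -3.6 kcal/mol, are about the same.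

Now the transition states, where the reacting atoms form a ring of five atoms in each path. For how far the new bonds have come, bond orders are Wiberg bond orders in the IAO basis, at B3LYP-D3(BJ)/def2-SVP. Take the methylthio-bearing carbon at unsubstituted carbon path, with C5-C9 and C1-C8 as its forming bonds. C5-C9 stands at 14% of its change in bond order at the transition state of the methylthio-bearing carbon at unsubstituted carbon path, and C1-C8 stands at 13% of its change in bond order. C5-C9 and C1-C8 are about equally far along at the transition state of the methylthio-bearing carbon at unsubstituted carbon path.

Then the rival path, with C5-C8 and C1-C9 as its forming bonds. C5-C8 stands at 11% of its change in bond order at the transition state of the methylthio-bearing carbon at substituted carbon path, and C1-C9 stands at 15% of its change in bond order. C1-C9 and C5-C8 are about equally far along at the transition state of the methylthio-bearing carbon at substituted carbon path.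

Back to the two barriers, side by side: the barrier in electronic energy above the separated molecules at ωB97M-V/def2-TZVP//B3LYP-D3(BJ)/def2-SVP in the gas phase of the methylthio-bearing carbon at unsubstituted carbon path and that of the methylthio-bearing carbon at substituted carbon path lie 0.2 kcal/mol apart, which counts as about the same. The methylthio-bearing carbon at substituted carbon path and the methylthio-bearing carbon at unsubstituted carbon path lie too close to name a winner.

Where along the path do the two saddle points sit? The mean share of their change in bond order that the two forming bonds have made at the transition state of the methylthio-bearing carbon at substituted carbon path, 13%, and that at the transition state of the methylthio-bearing carbon at unsubstituted carbon path, 14%, are about the same. The transition state is early in both paths.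

How evenly do the two new bonds share the change in each saddle point? The synchronicity at the transition state of the methylthio-bearing carbon at unsubstituted carbon path, 0.95, is larger than that at the transition state of the methylthio-bearing carbon at substituted carbon path, 0.85.

Next, the two ends of the reaction, from separate molecules to ring: the reaction energy in electronic energy between the separate, relaxed molecules of the two sides at ωB97M-V/def2-TZVP//B3LYP-D3(BJ)/def2-SVP in the gas phase on the methylthio-bearing carbon at substituted carbon path, -93.3 kcal/mol, and that on the methylthio-bearing carbon at unsubstituted carbon path, -93.0 kcal/mol, are about the same.

Last, the barriers at the level of the geometries: the barrier in electronic energy above the separated molecules at B3LYP-D3(BJ)/def2-SVP in the gas phase on the methylthio-bearing carbon at substituted carbon path, -6.2 kcal/mol, and that on the methylthio-bearing carbon at unsubstituted carbon path, -6.0 kcal/mol, are about the same.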